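I look at the drawing first: `C[C:3](=[O:8])/[CH:4]=[C:6](/C1CCC1)[CH3:5]>>C/[C:3]([OH:8])=[CH:4]/[C:6](C1CCC1)=[CH2:5]`. C3 carries a methyl group and the carbonyl oxygen O8. C4 stands next to C3 and carries one hydrogen. C6 carries the cyclobutyl ring and the methyl carbon C5. H5 is one of the hydrogens on C5. The atoms C5, C6, C4, C3 and O8 lie in one chain.

Now I follow the bonds. H5-C5 breaks. H5-O8 forms. C5-C6 rises to a double bond. C4-C3 rises to a double bond. C6-C4 drops to a single bond. C3-O8 drops to a single bond. The product carries a hydroxyl group on C3.

The step drawn here, read from left to right, is a [1,5] sigmatropic shift of hydrogen from a methyl group, cis to the carbonyl group, to the oxygen of an enone or enal, giving a dienol.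

How high is the climb? The forecaster expected H5 to leave what it mistook for a strong, unactivated methyl bond, which is in fact allylic and so activated. It reasoned that O8 was only a moderate acceptor. It reasoned that no second molecule was there to relay the proton.

What about the end point? The forecaster reasoned that the dienol would gain conjugation. It expected the loss of the strong carbonyl double bond and the enone conjugation to weigh against that. It thought the extra diene conjugation would recover only part of that cost. It expected the dienol to lie above the enone.

I need an energy scale now. Unless the sentence names something else, read every energy as electronic energy at ωB97M-V/def2-TZVP on geometries from B3LYP-D3(BJ)/def2-SVP in the gas phase and every barrier as measured from the reactant at its lowest located minimum. I ask for the height of the saddle point. The calculation finds a barrier that comes to 30.6 kcal/mol above the reactant at its lowest located minimum, in electronic energy at ωB97M-V/def2-TZVP//B3LYP-D3(BJ)/def2-SVP in the gas phase. The blind forecast of 39.0 kcal/mol for the barrier in electronic energy above the reactant at its lowest located minimum at ωB97M-V/def2-TZVP//B3LYP-D3(BJ)/def2-SVP in the gas phase proved 8.4 kcal/mol too high.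

That was the bare electronic energy. Zero-point energy is my first correction. With it I have a barrier that comes to 28.0 kcal/mol above the reactant at its lowest located minimum, in electronic energy with zero-point energy at ωB97M-V/def2-TZVP//B3LYP-D3(BJ)/def2-SVP in the gas phase. Enthalpy is the next kind. I write down a barrier that comes to 27.2 kcal/mol above the reactant at its lowest located minimum, in enthalpy at ωB97M-V/def2-TZVP//B3LYP-D3(BJ)/def2-SVP in the gas phase.

The free energy of activation is the free energy of the saddle point minus that of the reactant, both at one temperature and one standard state. I now place a barrier that comes to 29.7 kcal/mol above the reactant at its lowest located minimum, in free energy (harmonic, 1 atm) at ωB97M-V/def2-TZVP//B3LYP-D3(BJ)/def2-SVP in the gas phase. Next comes a barrier that comes to 29.0 kcal/mol above the reactant at its lowest located minimum, in free energy (low modes after Grimme, 1 atm) at ωB97M-V/def2-TZVP//B3LYP-D3(BJ)/def2-SVP in the gas phase. The standard state comes at the end of this line. I set down a barrier that comes to 29.7 kcal/mol above the reactant at its lowest located minimum, in free energy (harmonic, 1 M) at ωB97M-V/def2-TZVP//B3LYP-D3(BJ)/def2-SVP in the gas phase, and beside it a barrier that comes to 29.0 kcal/mol above the reactant at its lowest located minimum, in free energy (low modes after Grimme, 1 M) at ωB97M-V/def2-TZVP//B3LYP-D3(BJ)/def2-SVP in the gas phase.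

Now I keep the geometries and change the method. The barrier in electronic energy above the reactant at its lowest located minimum in the gas phase, always with the saddle point and the minima on both sides as optimised at B3LYP-D3(BJ)/def2-SVP, comes to 28.0 kcal/mol at B3LYP-D3(BJ)/def2-SVP, 29.1 kcal/mol at B3LYP-D3(BJ)/def2-TZVP, 26.8 kcal/mol at PBE0-D3(BJ)/def2-TZVP and 30.6 kcal/mol at ωB97M-V/def2-TZVP. I take the basis set alone first: going from B3LYP-D3(BJ)/def2-SVP to B3LYP-D3(BJ)/def2-TZVP//B3LYP-D3(BJ)/def2-SVP, in electronic energy in the gas phase, raises the barrier, counted from the reactant at its lowest located minimum, by 1.1 kcal/mol. Then I swap the functional too: going from B3LYP-D3(BJ)/def2-SVP to PBE0-D3(BJ)/def2-TZVP//B3LYP-D3(BJ)/def2-SVP, in electronic energy in the gas phase, lowers the barrier, counted from the reactant at its lowest located minimum, by 1.2 kcal/mol.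

Where does the step lead? It leads to the dienol `C=C(/C=C(/C)O)C1CCC1`. The path has a reaction energy of 11.5 kcal/mol between the minima at the two ends of the path, in electronic energy at B3LYP-D3(BJ)/def2-SVP in the gas phase. The step shows a reaction energy of 10.6 kcal/mol between the minima at the two ends of the path, in electronic energy at ωB97M-V/def2-TZVP//B3LYP-D3(BJ)/def2-SVP in the gas phase. I take a reaction energy of 10.5 kcal/mol between the reactant and the product, each at its lowest located minimum, in electronic energy at ωB97M-V/def2-TZVP//B3LYP-D3(BJ)/def2-SVP in the gas phase. The blind forecast of 10.0 kcal/mol for the reaction energy in electronic energy between the reactant and the product, each at its lowest located minimum at ωB97M-V/def2-TZVP//B3LYP-D3(BJ)/def2-SVP in the gas phase proved 0.5 kcal/mol too low, which counts as a hit.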